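How high is the barrier of this step, and how much does that number depend on the level of theory?

Start with the bonds that have to change in `C[C:7](C)(/[CH:2]=[CH:3]/C1CCC1)[O:1][C:4]#[N:9]>>C[C:7](C)=[CH:2][C@H:3](C1CCC1)[N:9]=[C:4]=[O:1]`: N9-C3 forms and O1-C7 breaks. Read the left side atom by atom. C7 carries two methyl groups and O1, and O1 carries the cyano group, with C4 triple-bonded to N9. C7 is also joined to C2, and C2 is double-bonded to C3, which bears a ring of four carbons. On the right side, N9 sits on C3, and the chain N9, C4, O1 is drawn with two double bonds. C4-O1 rises to a double bond. C7-C2 rises to a double bond, and C2-C3 drops to a single bond. C3 is drawn as a stereocentre in the product.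

As drawn, from left to right, this step is a [3,3]-sigmatropic rearrangement of an allylic cyanate or thiocyanate to an isocyanate or isothiocyanate.

At the saddle point the reacting atoms form a ring of six atoms: O1, C4, N9, C3, C2 and C7. That saddle point and the minima on both sides were optimised at B3LYP-D3(BJ)/def2-SVP, and every other level is a single point on those geometries. Two questions are open. How high does the saddle point lie, and what becomes of that number at the other levels?

Energies are given in electronic energy at B3LYP-D3(BJ)/def2-SVP in the gas phase and a barrier is counted from the reactant at its lowest located minimum, unless something else is named. On the geometry's own level, the step has a barrier that comes to 7.7 kcal/mol above the reactant at its lowest located minimum, in electronic energy at B3LYP-D3(BJ)/def2-SVP in the gas phase. With the same functional and another basis set, the calculation yields a barrier that comes to 7.5 kcal/mol above the reactant at its lowest located minimum, in electronic energy at B3LYP-D3(BJ)/6-31G(d)//B3LYP-D3(BJ)/def2-SVP in the gas phase. With another functional and another basis set, the step has a barrier that comes to 15.4 kcal/mol above the reactant at its lowest located minimum, in electronic energy at M06-2X/6-311+G(d,p)//B3LYP-D3(BJ)/def2-SVP in the gas phase.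

Now the two ends of the path. The product stands at a reaction energy of -27.9 kcal/mol between the reactant and the product, each at its lowest located minimum, in electronic energy at B3LYP-D3(BJ)/def2-SVP in the gas phase. The second level gives a reaction energy of -25.0 kcal/mol between the reactant and the product, each at its lowest located minimum, in electronic energy at B3LYP-D3(BJ)/6-31G(d)//B3LYP-D3(BJ)/def2-SVP in the gas phase. The third level gives a reaction energy of -21.9 kcal/mol between the reactant and the product, each at its lowest located minimum, in electronic energy at M06-2X/6-311+G(d,p)//B3LYP-D3(BJ)/def2-SVP in the gas phase.

What separates each barrier from the one on the geometry's own level? Taking the levels in the same order, in electronic energy in the gas phase, the change from B3LYP-D3(BJ)/def2-SVP to B3LYP-D3(BJ)/6-31G(d)//B3LYP-D3(BJ)/def2-SVP moves the barrier, counted from the reactant at its lowest located minimum, by 0.2 kcal/mol: the two values count as about the same. For the remaining level, in electronic energy in the gas phase, the change from B3LYP-D3(BJ)/def2-SVP to M06-2X/6-311+G(d,p)//B3LYP-D3(BJ)/def2-SVP raises the barrier, counted from the reactant at its lowest located minimum, by 7.7 kcal/mol.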